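`C=C/[CH:6]=[N+:7](/C)[O-:5].O=C/[CH:8]=[CH:2]/C(F)(F)F`

We start from what is drawn. C6 carries a vinyl group and is doubly bonded to N7, and N7 carries a methyl group and O5. On the other molecule, C8 carries a formyl group, C2 carries a trifluoromethyl group, and a double bond joins C2 and C8. The whole reaction on our board is `C=C/[CH:6]=[N+:7](/C)[O-:5].O=C/[CH:8]=[CH:2]/C(F)(F)F>>C=C[C@@H:6]1[N:7](C)[O:5][C@@H:8](C=O)[C@@H:2]1C(F)(F)F`. Two bonds form, C6-C2 and O5-C8. C6-N7 and C2-C8 each drop to a single bond. In the product a ring of five atoms closes, holding C6, N7, O5, C8 and C2.

The step drawn here, read from left to right, is a 1,3-dipolar cycloaddition of a nitrone to an alkene.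

The transition state we follow is endo, with the formyl C=O s-cis to the C2-C8 double bond.

What would one expect from these structures? The forecaster reasoned that two withdrawing groups on the alkene would make the frontier gap small. It reasoned that the vinyl group would raise the occupied orbital of the nitrone, so the barrier should be low. The forecaster expected the cost to lie mainly in distorting both partners. For the overall energy, the forecaster reasoned that trading two pi bonds for two sigma bonds would make the reaction clearly downhill. It expected the vinyl group to trim that slightly by losing its conjugation with the nitrone.

Now we fix our convention: energies are given in electronic energy at ωB97M-V/def2-TZVP//B3LYP-D3(BJ)/def2-SVP in the gas phase and a barrier is counted from the separated molecules, unless something else is named. The saddle point stands at a 9.7 kcal/mol barrier at ωB97M-V/def2-TZVP//B3LYP-D3(BJ)/def2-SVP in the gas phase, in electronic energy, above the separated molecules.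

The blind forecast of 13.5 kcal/mol for the barrier in electronic energy above the separated molecules at ωB97M-V/def2-TZVP//B3LYP-D3(BJ)/def2-SVP in the gas phase turned out 3.8 kcal/mol too high.

Let us walk through the kinds of energy. Zero-point energy brings us to an 11.0 kcal/mol barrier at ωB97M-V/def2-TZVP//B3LYP-D3(BJ)/def2-SVP in the gas phase, in electronic energy with zero-point energy, above the separated molecules. Enthalpy gives a 10.4 kcal/mol barrier at ωB97M-V/def2-TZVP//B3LYP-D3(BJ)/def2-SVP in the gas phase, in enthalpy, above the separated molecules.

Next comes the height that enters the rate constant of a step in transition state theory.

Here we write down a 25.1 kcal/mol barrier at ωB97M-V/def2-TZVP//B3LYP-D3(BJ)/def2-SVP in the gas phase, in free energy (harmonic, 1 atm), above the separated molecules. Treating the low modes differently, we have a 25.4 kcal/mol barrier at ωB97M-V/def2-TZVP//B3LYP-D3(BJ)/def2-SVP in the gas phase, in free energy (low modes after Grimme, 1 atm), above the separated molecules. A change of standard state brings us to a 23.5 kcal/mol barrier at ωB97M-V/def2-TZVP//B3LYP-D3(BJ)/def2-SVP in the gas phase, in free energy (low modes after Grimme, 1 M), above the separated molecules. Its harmonic counterpart is a 23.2 kcal/mol barrier at ωB97M-V/def2-TZVP//B3LYP-D3(BJ)/def2-SVP in the gas phase, in free energy (harmonic, 1 M), above the separated molecules.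

Up to now every count has started at the separated molecules. The two partners also form a complex, and we can start there. That zero gives a 19.0 kcal/mol barrier at ωB97M-V/def2-TZVP//B3LYP-D3(BJ)/def2-SVP in the gas phase, in electronic energy, above the complex of the two partners. The free-energy count from the same zero comes to a 20.2 kcal/mol barrier at ωB97M-V/def2-TZVP//B3LYP-D3(BJ)/def2-SVP in the gas phase, in free energy (low modes after Grimme, 1 atm), above the complex of the two partners. How far apart do the two zeros lie? Counted from the complex of the two partners the barrier in electronic energy at B3LYP-D3(BJ)/def2-SVP in the gas phase is 13.1 kcal/mol higher than counted from the separated molecules. One caution: in a basis of this size each partner borrows the other's basis functions once the two are close, which lowers the complex and the transition state by a few kcal/mol against the separated molecules (basis-set superposition).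

Now to where the step leads. The path ends with a reaction energy of -18.3 kcal/mol at ωB97M-V/def2-TZVP//B3LYP-D3(BJ)/def2-SVP in the gas phase, in electronic energy, between the minima at the two ends of the path. The geometry method has a reaction energy of -8.4 kcal/mol at B3LYP-D3(BJ)/def2-SVP in the gas phase, in electronic energy, between the minima at the two ends of the path. The free molecules show a reaction energy of -27.6 kcal/mol at ωB97M-V/def2-TZVP//B3LYP-D3(BJ)/def2-SVP in the gas phase, in electronic energy, between the separate, relaxed molecules of the two sides.

The blind forecast of -26.0 kcal/mol for the reaction energy in electronic energy between the separate, relaxed molecules of the two sides at ωB97M-V/def2-TZVP//B3LYP-D3(BJ)/def2-SVP in the gas phase turned out 1.6 kcal/mol too high, which counts as a hit.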